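Which bonds have to be made and broken in `C[C@@:9]1(c2cccnc2)[CH2:5][C:6](=O)[O:4]1>>C[C:9](c1cccnc1)=[CH2:5].O=[C:6]=[O:4]`? The step drawn here, read from left to right, is a loss of carbon dioxide from a beta-lactone ([2+2] cycloreversion to an alkene). Take the labels one by one. Two bonds break: C5-C6 and C9-O4. Two bonds that are already there each rise to a double bond: C5-C9 and O4-C6. What does that do to the ring? Look at the reactant, `C[C@@:9]1(c2cccnc2)[CH2:5][C:6](=O)[O:4]1`. Its four-membered ring runs C9, C5, C6, O4 and back to C9, and the two bonds that break lie opposite each other in that ring. The two that remain are the other pair of opposite sides.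

What sits at each of these four atoms? C9 carries a methyl group and a pyridine ring, joined through the ring carbon one atom away from the ring nitrogen. With C5 and O4, that makes four different neighbours, and C9 is a stereocentre as drawn. C5 is a methylene carbon with two hydrogens, lying between C9 and C6. C6 is the carbonyl carbon of the lactone: it has a double bond to an oxygen outside the ring and a single bond to O4. O4 is the ring oxygen, bonded to C6 and C9.

And what comes out? Two neutral molecules. One is the alkene `C[C:9](c1cccnc1)=[CH2:5]`, where C9 now bears the methyl group, the pyridine ring and the double bond to a methylene end, C5. The other is `O=[C:6]=[O:4]`, where C6 bears two double bonds to oxygen.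

Geometries from B3LYP-D3(BJ)/def2-SVP; on them electronic energies in the gas phase, barriers from the reactant at its lowest located minimum. This step's barrier reads 32.4 kcal/mol at B3LYP/def2-SVP and 31.4 kcal/mol at B3LYP-D3(BJ)/def2-SVP, a move by -1.0 kcal/mol. Eight of ten of the 166 steps of its class computed alike show a move between -1.3 kcal/mol and -0.5 kcal/mol, with a median of -0.8 kcal/mol: this step lies inside that span. For a next step of this class computed alike: add the class's median to the barrier at B3LYP/def2-SVP and allow for 0.5 kcal/mol: so near the sum came to the barrier at B3LYP-D3(BJ)/def2-SVP in eight of ten or more of these steps. This step's own sum, 31.6 kcal/mol, misses its barrier at B3LYP-D3(BJ)/def2-SVP by 0.2 kcal/mol: within the allowance.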